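A five-membered cyclic acetal sits on a ring carbon of a cyclohexadiene, right beside the diene: `C1COC([C@H:3]2C[CH:6]=[CH:9][CH:2]=[CH:4]2)O1>>C1COC([C:3]2=[CH:4][CH:2]=[CH:9][CH2:6]C2)O1`. As drawn, from left to right, this step is a [1,5]-sigmatropic hydrogen shift.

C3 is that ring carbon, a stereocentre. It carries H3 and the acetal carbon, which bears two oxygens and one hydrogen of its own. Its ring neighbours are C4, one end of the diene, and an unlabelled methylene carbon. The diene runs C4, C2, C9, C6, with double bonds at C4-C2 and C9-C6 and a single bond at C2-C9. Each of these four carbons carries one hydrogen and nothing else beyond the ring. C6, the other end of the diene, is bonded to the same methylene carbon, so C3 and C6 are linked through that carbon on one side and through C4, C2 and C9 on the other.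

H3 is the atom that moves: the H3-C3 bond breaks and H3-C6 forms. Along the ring, C3-C4 rises to a double bond, C2-C9 rises to a double bond, C4-C2 drops to a single bond and C9-C6 drops to a single bond. The acetal and the methylene carbon take part in none of these changes. The two molecules are isomers. What is new in the product is a diene running C3, C4, C2, C9, with the acetal on its end carbon C3, which has lost its hydrogen and its stereocentre, and a second methylene at C6, which now bears the former H3 beside its old hydrogen.

Geometries from B3LYP-D3(BJ)/def2-SVP; on them electronic energies in the gas phase, barriers from the reactant at its lowest located minimum. Between M06-2X/def2-TZVP and ωB97M-V/def2-TZVP this step's barrier moves by 0.0 kcal/mol: from 43.8 kcal/mol to 43.8 kcal/mol. The class's own record, 502 steps computed alike: a median move of +0.2 kcal/mol, eight of ten from -0.4 kcal/mol to +1.0 kcal/mol: this step lies inside that span. Between M06-2X/def2-TZVP and ωB97M-V/def2-TZVP the class's median move is small, +0.2 kcal/mol: on a next step of this class computed alike it is the allowance that counts: 0.8 kcal/mol around the barrier at M06-2X/def2-TZVP with the median added, as in eight of ten or more of these steps. This step's own sum, 44.0 kcal/mol, misses its barrier at ωB97M-V/def2-TZVP by 0.2 kcal/mol: within the allowance.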